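How high is the barrier of the step below at each available level of theory, and how far does each value lie from the value at the level that supplied the structures?

In the reactant of `CC/[N:4]=[CH:3]/[CH:8]=[CH:2]\[CH3:7]>>CC[NH:4]/[CH:3]=[CH:8]\[CH:2]=[CH2:7]`, a methyl group, C7 with H7 on it, is attached to C2, and N4 carries an ethyl group and is doubly bonded to C3. Between these ends stands C8, bonded to C2 and C3.

The step drawn here, read from left to right, is a [1,5] sigmatropic shift of hydrogen from a methyl group, cis to the imine carbon and facing the lone pair of nitrogen, to the nitrogen of a 1-azadiene, giving a dienamine.

The drawn structures fix the bond changes. The bond H7-C7 breaks and the new bond H7-N4 forms. Along the chain, C7-C2 rises to a double bond, C2-C8 drops to a single bond, C8-C3 rises to a double bond and C3-N4 drops to a single bond.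

The saddle point and the minima on both sides were optimised at B3LYP-D3(BJ)/def2-SVP; each further level is a single point on those structures. What height does this step have, and what energy separates its two ends? What follows is electronic energy at B3LYP-D3(BJ)/def2-SVP in the gas phase, with each barrier counted from the reactant at its lowest located minimum, wherever nothing else is named. The calculation finds a 26.1 kcal/mol barrier in electronic energy above the reactant at its lowest located minimum at B3LYP-D3(BJ)/def2-SVP in the gas phase. For the two ends of the step, it has a reaction energy of 1.2 kcal/mol in electronic energy between the reactant and the product, each at its lowest located minimum at B3LYP-D3(BJ)/def2-SVP in the gas phase.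

What does B3LYP/def2-SVP give? This single point yields a 27.2 kcal/mol barrier in electronic energy above the reactant at its lowest located minimum at B3LYP/def2-SVP//B3LYP-D3(BJ)/def2-SVP in the gas phase. The two ends of the step are separated by a reaction energy of 1.3 kcal/mol in electronic energy between the reactant and the product, each at its lowest located minimum at B3LYP/def2-SVP//B3LYP-D3(BJ)/def2-SVP in the gas phase. With B3LYP-D3(BJ)/def2-SVP as the reference, B3LYP/def2-SVP//B3LYP-D3(BJ)/def2-SVP gives a barrier, counted from the reactant at its lowest located minimum, that is 1.1 kcal/mol higher, in electronic energy in the gas phase.

Two levels remain, both with the other basis set. The single point at B3LYP-D3(BJ)/6-31G(d) yields a 29.6 kcal/mol barrier in electronic energy above the reactant at its lowest located minimum at B3LYP-D3(BJ)/6-31G(d)//B3LYP-D3(BJ)/def2-SVP in the gas phase. For the ends of the step, it has a reaction energy of 5.4 kcal/mol in electronic energy between the reactant and the product, each at its lowest located minimum at B3LYP-D3(BJ)/6-31G(d)//B3LYP-D3(BJ)/def2-SVP in the gas phase. With B3LYP-D3(BJ)/def2-SVP as the reference, B3LYP-D3(BJ)/6-31G(d)//B3LYP-D3(BJ)/def2-SVP gives a barrier, counted from the reactant at its lowest located minimum, that is 3.5 kcal/mol higher, in electronic energy in the gas phase.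

And B3LYP/6-31G(d)? Its single point comes to a 30.7 kcal/mol barrier in electronic energy above the reactant at its lowest located minimum at B3LYP/6-31G(d)//B3LYP-D3(BJ)/def2-SVP in the gas phase. The ends of the step stand apart by a reaction energy of 5.5 kcal/mol in electronic energy between the reactant and the product, each at its lowest located minimum at B3LYP/6-31G(d)//B3LYP-D3(BJ)/def2-SVP in the gas phase. With B3LYP-D3(BJ)/def2-SVP as the reference, B3LYP/6-31G(d)//B3LYP-D3(BJ)/def2-SVP gives a barrier, counted from the reactant at its lowest located minimum, that is 4.6 kcal/mol higher, in electronic energy in the gas phase.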